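The bonds to be broken in `c1ccc([C:5]2=[C:6](c3ncco3)[CH2:1][N:3]=[N:7][CH2:8]2)cc1>>c1ccc([C:5]([C:6](c2ncco2)=[CH2:1])=[CH2:8])cc1.[N:3]#[N:7]` are C1-N3 and C8-N7, and the bonds to be made are extra bonds between atoms already joined: C1-C6, C5-C8 and N7-N3. The step drawn here, read from left to right, is a retro-Diels-Alder loss of dinitrogen from a 3,6-dihydropyridazine to a diene. The reactant `c1ccc([C:5]2=[C:6](c3ncco3)[CH2:1][N:3]=[N:7][CH2:8]2)cc1` contains a six-membered ring, which runs C5, C6, C1, N3, N7, C8 and back to C5. Two double bonds lie in this ring. N3 and N7 share one of them, and C5 and C6 share the other. C1 and C8 are the two ring methylene carbons: each bears two hydrogens, C1 links C6 to N3, and C8 links C5 to N7. Neither ring nitrogen bears a hydrogen or a substituent. C5 bears a phenyl group. C6 bears an oxazole ring, attached through the oxazole carbon that lies between its nitrogen and its oxygen. These two aromatic rings are drawn alike on both sides of the reaction. With the loss of C1-N3 and C8-N7, the six-membered ring opens and the N3-N7 unit leaves as dinitrogen, `[N:3]#[N:7]`, in which N7-N3 rises to a triple bond. In the carbon skeleton, C1-C6 rises to a double bond and C5-C8 rises to a double bond, while C6-C5 drops to a single bond. The product `[CH2:8]=[C:5]([C:6](=[CH2:1])c1ncco1)c1ccccc1` is an open-chain diene, and C1 and C8 are now its two terminal methylene carbons, with the phenyl group on C5 and the oxazole ring on C6.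

Geometries from B3LYP-D3(BJ)/def2-SVP; on them electronic energies in the gas phase, barriers from the reactant at its lowest located minimum. This step's barrier reads 12.8 kcal/mol at B3LYP/def2-SVP and 12.4 kcal/mol at B3LYP-D3(BJ)/def2-SVP, a move by -0.4 kcal/mol. Eight of ten of the 326 steps of its class computed alike show a move between -0.8 kcal/mol and +0.4 kcal/mol, with a median of -0.2 kcal/mol: this step lies inside that span. The class's median move, -0.2 kcal/mol, is small: what counts on a next step of this class computed alike is the allowance: the barrier at B3LYP/def2-SVP with the median added came within 0.6 kcal/mol of the barrier at B3LYP-D3(BJ)/def2-SVP in eight of ten or more of these steps. For this step too the sum came within the allowance: 12.6 kcal/mol, 0.2 kcal/mol from its barrier at B3LYP-D3(BJ)/def2-SVP.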